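Which bonds have to be made and broken in `C[n:4]1[n:2][c:6](-c2ccc(Cl)cc2)[o:7][c:3]1=O>>C[N-:4][N+:2]#[C:6]c1ccc(Cl)cc1.O=[C:3]=[O:7]`, and what sits at each reacting atom?

The step drawn here, read from left to right, is a loss of carbon dioxide from a 1,3,4-oxadiazol-2(3H)-one to a nitrile imine.

Two bonds have to break, C6-O7 and N4-C3, and no pair of atoms that starts apart ends up bonded. Both of these bonds lie in the same ring of the reactant, a five-membered ring of N4, N2, C6, O7 and C3. Take its atoms in turn as drawn. N4 carries the methyl group and is bonded to N2 and to C3. N2 carries no substituent; it has a single bond to N4 and a double bond to C6. C6 carries the para-chlorophenyl group and has a single bond to O7. O7 bridges C6 and C3. C3 carries the carbonyl oxygen, which stands outside the ring and has no label.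

Cutting C6-O7 and N4-C3 splits the ring into two fragments. One holds C3, O7 and the carbonyl oxygen. In it, C3-O7 rises to a double bond, and C3 now bears two double bonds to oxygen: this fragment is carbon dioxide. The other fragment holds the chain N4, N2, C6. In it, C6-N2 rises to a triple bond, and C6 bears that triple bond and the para-chlorophenyl group. N2 now bears a formal positive charge, and N4 bears a formal negative charge beside its methyl group. N2-N4 is drawn as a single bond on both sides of the arrow.

Barriers from the reactant at its lowest located minimum, in electronic energy, in the gas phase, on geometries optimised at B3LYP-D3(BJ)/def2-SVP.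

From M06-2X/def2-TZVP to ωB97M-V/def2-TZVP this step's barrier goes from 59.8 kcal/mol to 61.2 kcal/mol: by +1.4 kcal/mol.

For that change the class's median is +0.8 kcal/mol over 82 steps computed alike; eight of ten lie between +0.5 kcal/mol and +1.4 kcal/mol; this step lies at the upper edge of that span.

Add the class's median to a barrier at M06-2X/def2-TZVP: in eight of ten or more of these steps the sum lay within 0.6 kcal/mol of the barrier at ωB97M-V/def2-TZVP; on a next step of the class allow for as much.

On this step itself 59.8 kcal/mol with the median added gives 60.6 kcal/mol, 0.6 kcal/mol from the 61.2 kcal/mol at ωB97M-V/def2-TZVP: within that allowance; with nothing added the two barriers lie 1.4 kcal/mol apart; this step is itself among the 82 steps counted.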